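At the saddle point of `[N-:5]=[N+:3]=[O:6].COC(C[C:4]#[CH:8])OC>>COC(C[c:4]1[n:5][n:3][o:6][cH:8]1)OC`, the reacting atoms form a ring of five atoms: N5, N3 and O6 from one molecule, C4 and C8 from the other. The step drawn here, read from left to right, is a 1,3-dipolar cycloaddition of nitrous oxide to an alkyne. Two bonds form, O6-C8 and N5-C4. The oxygen end closes onto the terminal carbon C8, which bears a hydrogen, and the nitrogen end closes onto C4, which bears the side chain with its two methoxy groups.

Where do the structures of this step come from? The saddle point and the minima on both sides were optimised at B3LYP-D3(BJ)/def2-SVP in the gas phase, and each further level below is a single point on those structures.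

How high is the climb from the two separated molecules? Here the level is B3LYP-D3(BJ)/def2-SVP in the gas phase, energies are told in electronic energy and a barrier is measured from the separated molecules, save where something else is named. For this step the calculation finds a 23.2 kcal/mol barrier above the separated molecules, in electronic energy at B3LYP-D3(BJ)/def2-SVP in the gas phase.

What do the other levels give for this saddle point? A second functional, on the basis set of the geometry, brings a 23.6 kcal/mol barrier above the separated molecules, in electronic energy at PBE0-D3(BJ)/def2-SVP//B3LYP-D3(BJ)/def2-SVP in the gas phase. That functional on the next basis set brings a 26.0 kcal/mol barrier above the separated molecules, in electronic energy at PBE0-D3(BJ)/def2-TZVP//B3LYP-D3(BJ)/def2-SVP in the gas phase. On that basis set, a third functional yields a 28.4 kcal/mol barrier above the separated molecules, in electronic energy at ωB97M-V/def2-TZVP//B3LYP-D3(BJ)/def2-SVP in the gas phase. A fourth functional enters with two basis sets. With the first of them the step has a 28.7 kcal/mol barrier above the separated molecules, in electronic energy at ωB97X-D/6-311+G(d,p)//B3LYP-D3(BJ)/def2-SVP in the gas phase. With the second, the one used just before, it has a 31.2 kcal/mol barrier above the separated molecules, in electronic energy at ωB97X-D/def2-TZVP//B3LYP-D3(BJ)/def2-SVP in the gas phase.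

What energy lies between the two sides of the step? The calculation puts the step at a reaction energy that comes to -46.5 kcal/mol between the separate, relaxed molecules of the two sides, in electronic energy at B3LYP-D3(BJ)/def2-SVP in the gas phase. The second functional, on its two basis sets, brings a reaction energy that comes to -52.4 kcal/mol between the separate, relaxed molecules of the two sides, in electronic energy at PBE0-D3(BJ)/def2-SVP//B3LYP-D3(BJ)/def2-SVP in the gas phase, and then a reaction energy that comes to -48.2 kcal/mol between the separate, relaxed molecules of the two sides, in electronic energy at PBE0-D3(BJ)/def2-TZVP//B3LYP-D3(BJ)/def2-SVP in the gas phase. Next stand a reaction energy that comes to -46.5 kcal/mol between the separate, relaxed molecules of the two sides, in electronic energy at ωB97M-V/def2-TZVP//B3LYP-D3(BJ)/def2-SVP in the gas phase and a reaction energy that comes to -45.9 kcal/mol between the separate, relaxed molecules of the two sides, in electronic energy at ωB97X-D/6-311+G(d,p)//B3LYP-D3(BJ)/def2-SVP in the gas phase. Last comes a reaction energy that comes to -43.9 kcal/mol between the separate, relaxed molecules of the two sides, in electronic energy at ωB97X-D/def2-TZVP//B3LYP-D3(BJ)/def2-SVP in the gas phase.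

How far does each barrier stand from the one at the level of the geometry? For the second functional on the basis set of the geometry, with B3LYP-D3(BJ)/def2-SVP as the reference, PBE0-D3(BJ)/def2-SVP//B3LYP-D3(BJ)/def2-SVP moves the barrier, counted from the separated molecules, by no more than 0.4 kcal/mol, in electronic energy in the gas phase: the two values count as about the same. On the next basis set, with B3LYP-D3(BJ)/def2-SVP as the reference, PBE0-D3(BJ)/def2-TZVP//B3LYP-D3(BJ)/def2-SVP gives a barrier, counted from the separated molecules, that is 2.8 kcal/mol higher, in electronic energy in the gas phase. For the third functional, with B3LYP-D3(BJ)/def2-SVP as the reference, ωB97M-V/def2-TZVP//B3LYP-D3(BJ)/def2-SVP gives a barrier, counted from the separated molecules, that is 5.2 kcal/mol higher, in electronic energy in the gas phase. For the fourth functional, with B3LYP-D3(BJ)/def2-SVP as the reference, ωB97X-D/6-311+G(d,p)//B3LYP-D3(BJ)/def2-SVP gives a barrier, counted from the separated molecules, that is 5.5 kcal/mol higher, in electronic energy in the gas phase. On its second basis set, with B3LYP-D3(BJ)/def2-SVP as the reference, ωB97X-D/def2-TZVP//B3LYP-D3(BJ)/def2-SVP gives a barrier, counted from the separated molecules, that is 8.0 kcal/mol higher, in electronic energy in the gas phase.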